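Read as drawn, `O=c1o[cH:6][cH:5][cH:1][c:2]1Cl` is a six-membered lactone ring. C2 bears the chlorine and sits next to the carbonyl carbon; C6 is bonded to the ring oxygen and carries a hydrogen; C1 and C5 lie between them. In `CC(C)(C)[C:7]#[CH:3]` the triple bond C7-C3 has a tert-butyl group on C7 and a hydrogen on C3. In the product `CC(C)(C)[C:7]1=[CH:3][C@@H:6]2OC(=O)[C@@:2]1(Cl)[CH:1]=[CH:5]2` C2-C7 is a new bond and C6-C3 is a new bond. C2-C1 drops to a single bond, C5-C6 drops to a single bond, C7-C3 drops to a double bond, and C1-C5 rises to a double bond. The ester group then bridges C2 and C6, and chlorine and tert-butyl stand on neighbouring carbons.

The forecaster reasoned that the lactone ring would have to give up some cyclic delocalisation on the way to the saddle point. It reasoned that an alkyne with only a tert-butyl group would be an unactivated partner. The forecaster thought that bringing the tert-butyl-bearing carbon onto the chlorine-bearing carbon should cost further energy, and it thought that the polarisation by chlorine and ring oxygen would help only slightly. For the reaction energy, the forecaster argued that the making of two carbon-carbon single bonds should release much energy. It expected the lost delocalisation, the bridged skeleton and the contact of chlorine with tert-butyl to take away part of that release.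

A convention is needed at this point: energies are given in electronic energy at ωB97M-V/def2-TZVP//B3LYP-D3(BJ)/def2-SVP in the gas phase, unless something else is named, and a barrier is counted from the separated molecules. For this saddle point the calculation gives a 24.4 kcal/mol barrier in electronic energy above the separated molecules at ωB97M-V/def2-TZVP//B3LYP-D3(BJ)/def2-SVP in the gas phase. The blind forecast of 28.0 kcal/mol for the barrier in electronic energy above the separated molecules at ωB97M-V/def2-TZVP//B3LYP-D3(BJ)/def2-SVP in the gas phase lies 3.6 kcal/mol over the calculated value. Across the whole step there is a -35.0 kcal/mol reaction energy in electronic energy between the separate, relaxed molecules of the two sides at ωB97M-V/def2-TZVP//B3LYP-D3(BJ)/def2-SVP in the gas phase. On that quantity, the blind forecast of -19.0 kcal/mol for the reaction energy in electronic energy between the separate, relaxed molecules of the two sides at ωB97M-V/def2-TZVP//B3LYP-D3(BJ)/def2-SVP in the gas phase lies 16.0 kcal/mol over the calculated value.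

The same saddle point can be quoted in other kinds of energy. Zero-point energy is the vibrational energy that a molecule keeps even in its ground vibrational state. Including it, going from electronic energy to electronic energy with zero-point energy at B3LYP-D3(BJ)/def2-SVP in the gas phase moves the barrier, counted from the separated molecules, by 0.8 kcal/mol, which counts as about the same. Going from electronic energy to enthalpy at B3LYP-D3(BJ)/def2-SVP in the gas phase moves the barrier, counted from the separated molecules, by 0.3 kcal/mol, which counts as about the same. Going from electronic energy to free energy (harmonic, 1 atm) at B3LYP-D3(BJ)/def2-SVP in the gas phase raises the barrier, counted from the separated molecules, by 13.7 kcal/mol. With the low modes treated differently, going from electronic energy to free energy (low modes after Grimme, 1 atm) at B3LYP-D3(BJ)/def2-SVP in the gas phase raises the barrier, counted from the separated molecules, by 14.2 kcal/mol. At the other standard state the computed value is a 36.2 kcal/mol barrier in free energy (harmonic, 1 M) above the separated molecules at ωB97M-V/def2-TZVP//B3LYP-D3(BJ)/def2-SVP in the gas phase, and beside it stands a 36.6 kcal/mol barrier in free energy (low modes after Grimme, 1 M) above the separated molecules at ωB97M-V/def2-TZVP//B3LYP-D3(BJ)/def2-SVP in the gas phase.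

There remains the level of theory: with the saddle point and the minima on both sides kept as optimised at B3LYP-D3(BJ)/def2-SVP, the barrier in electronic energy above the separated molecules in the gas phase comes to 17.6 kcal/mol at B3LYP-D3(BJ)/def2-SVP, 19.5 kcal/mol at PBE0-D3(BJ)/def2-TZVP, 26.1 kcal/mol at ωB97X-D/def2-TZVP and 24.4 kcal/mol at ωB97M-V/def2-TZVP. Against the geometry's own level, going from B3LYP-D3(BJ)/def2-SVP to PBE0-D3(BJ)/def2-TZVP//B3LYP-D3(BJ)/def2-SVP, in electronic energy in the gas phase, raises the barrier, counted from the separated molecules, by 2.0 kcal/mol. Likewise, going from B3LYP-D3(BJ)/def2-SVP to ωB97X-D/def2-TZVP//B3LYP-D3(BJ)/def2-SVP, in electronic energy in the gas phase, raises the barrier, counted from the separated molecules, by 8.6 kcal/mol.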